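Start with me at the reactant end of the path, where every bond still stands as drawn on the left of this scheme: `O=C/[CH:9]=[CH:6]/[CH2:3][SiH3:8]>>O=C[C@@H:9]([CH:6]=[CH2:3])[SiH3:8]`. As drawn, from left to right, this step is a 1,3-silyl shift of an allylsilane.

Read the left side with me, atom by atom. You find a silyl group, Si8 with its three hydrogens, on the methylene carbon C3. C3 is joined to C6, C6 carries a double bond to C9, and C9 bears the carbonyl group. Now read the right side. Si8 stands on C9, C9 still bears the carbonyl group, C6 is joined to C9 by a single bond, and C3 has become the methylene end of a double bond to C6. So you can write down the changes from the drawing alone. Si8-C9 forms and Si8-C3 breaks. C3-C6 rises to a double bond, and C6-C9 drops to a single bond. Notice where the silicon goes: it leaves C3 at one end of the three-carbon chain and arrives on C9 at the other end, with C6 in the middle. You hold the whole change of bonds in view now; what the drawing leaves open is the timing and the height.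

You need two conventions for the walk along the path. For energies, what follows is electronic energy at B3LYP-D3(BJ)/def2-SVP in the gas phase wherever nothing else is named, with each barrier counted from the minimum at the reactant end of the path. For bonds, the bond orders are of Wiberg's kind, in the IAO basis.

Keep your eye on Si8 and on the two carbons C3 and C9. 25% into the stretch of the path in which the bonds change, the electronic energy at B3LYP-D3(BJ)/def2-SVP in the gas phase stands at 29.3 kcal/mol above the minimum at the reactant end of the path; Si8-C9 is 2.65 Å long (bond order 0.06), Si8-C3 is 2.11 Å long (0.63).

Where does the transition state lie? The transition state comes at 56% of the stretch of the path in which the bonds change. How far have the bonds come by then? Judged by how far the bond changes have come at the transition state, 52% on average (under 40% early, over 60% late), the transition state is central; the per cent of the stretch says where it lies on the way, which is another measure. And how high is it? The calculation finds a 42.3 kcal/mol barrier in electronic energy above the minimum at the reactant end of the path at B3LYP-D3(BJ)/def2-SVP in the gas phase. Beside that stands a 41.3 kcal/mol barrier in electronic energy above the minimum at the reactant end of the path at ωB97M-V/def2-TZVP//B3LYP-D3(BJ)/def2-SVP in the gas phase.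

Which of the two bonds at Si8 is further along there? At the transition state, Si8-C3 is further along than Si8-C9. Do the two bonds change together or one after the other? Along the path Si8-C9 lags behind Si8-C3. In the calculation, Si8-C3 reaches half of its change at 37% of the stretch of the path in which the bonds change, and Si8-C9 reaches half of its change at 70% of that stretch. The path has a single stage.

Look again at Si8-C9 and Si8-C3. 100% into the stretch of the path in which the bonds change, the electronic energy at B3LYP-D3(BJ)/def2-SVP in the gas phase stands at 17.8 kcal/mol above the minimum at the reactant end of the path; Si8-C9 is 1.96 Å long (bond order 0.75), Si8-C3 is 2.86 Å long (0.04). The point at 100% of that stretch is not the path's end: its energy stands 13.2 kcal/mol above the minimum at the product end of the path. The step comes with a 4.6 kcal/mol reaction energy in electronic energy between the minima at the two ends of the path at B3LYP-D3(BJ)/def2-SVP in the gas phase.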